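What becomes of this fluorinated bicyclic ester, and what does the calculation say about the step?

Start with the drawing, `COC(=O)[C:7]1=[C:2](F)[C@@H:6]2[CH:3]=[CH:11][C@H:4]1[CH2:10][CH2:8]2>>COC(=O)[c:7]1[c:2](F)[cH:6][cH:3][cH:11][cH:4]1.[CH2:10]=[CH2:8]`, where the methyl ester group sits on C7 and a fluorine on C2, the two ends of a ring double bond, with C7 bonded to the bridgehead C4 and C2 bonded to the bridgehead C6. The step drawn here, read from left to right, is a retro-Diels-Alder loss of an alkene from a bicyclooctadiene to an arene. Three bridges run between C4 and C6 in the reactant: the pair C7 and C2, the second alkene pair C3 and C11, and the saturated pair of methylene carbons C10 and C8. Each bridgehead carries one hydrogen. The two bonds that break are C6-C8 and C4-C10, one from each bridgehead into the methylene bridge. C10-C8 rises to a double bond, and that pair of carbons leaves as ethene, `C=C`. The other product is the arene `COC(=O)[c:7]1[cH:4][cH:11][cH:3][cH:6][c:2]1F`: C2-C7 and C3-C11, double in the reactant, and C6-C2, C6-C3, C7-C4 and C4-C11, single in the reactant, are now bonds of its one ring.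

Each reaction energy is taken between the separate, relaxed molecules of the two sides; all energies are electronic energies in the gas phase; only the level of the energy changes: the geometries are those of B3LYP-D3(BJ)/def2-SVP. This step's reaction energy reads 0.7 kcal/mol at B3LYP-D3(BJ)/def2-SVP and 4.1 kcal/mol at ωB97M-V/def2-TZVP; the shift is +3.4 kcal/mol. For this class (149 counted steps), the shift has a median of +3.6 kcal/mol, eight of ten from +2.4 kcal/mol to +5.3 kcal/mol; this step is among those counted and lies inside that span. On a further step of the class, the estimate of the reaction energy at ωB97M-V/def2-TZVP is the value at B3LYP-D3(BJ)/def2-SVP plus 3.6 kcal/mol, with a margin of 1.7 kcal/mol, that span's farthest reach from its median; it is the shift's spread that the margin measures: how near either level comes to the true value is another matter. Applied to this step, the rule turns 0.7 kcal/mol into 4.3 kcal/mol (plus 3.6 kcal/mol); at ωB97M-V/def2-TZVP the calculation gives 4.1 kcal/mol, 0.2 kcal/mol away, inside the margin.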